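The drawn reaction is `c1c(cccc1C(F)(F)F)N(C[C:7]#[CH:1])Cc1ccc2c(c1)c(S)nc(C)n2.[N+:8](=[N:2]C1CCCCC1)=[N-:9]>>[n:9]1[n:8][n:2](C2CCCCC2)[cH:1][c:7]1CN(Cc1ccc2c(c(S)nc(n2)C)c1)c1cccc(c1)C(F)(F)F`. On the left, C1 is the terminal alkyne carbon and bears the hydrogen, and C7 is the internal alkyne carbon, joined through a methylene group to a tertiary amine nitrogen. That nitrogen also carries a trifluoromethyl-substituted aryl ring and a second methylene group, which links it to a fused ring system with a methyl group and a thiol group. In the azide, N2 is bonded to the cyclohexyl ring, N8 is the central nitrogen and N9 is the terminal one. On the right, C1-N2 and C7-N9 are new bonds. The product carries a five-membered triazole ring, with the cyclohexyl group on one of its nitrogens. The reaction is a cycloaddition of an azide to a terminal alkyne that gives the 1,4-triazole.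

The forecaster was shown the structures, the bonds that change, the method and what was asked, and no number. The forecaster reasoned that the alkyne was unactivated, so that no strong donor-acceptor pairing should lower the barrier. It expected the main cost to lie in bending both partners and in breaking in-plane pi bonding. That cost should be only partly repaid at the saddle point. The forecaster thought that the remote rings and the thiol would act only through weak contacts. It assumed that some of those contacts would be lost in the tight, bent arrangement, and that this loss should push the barrier upward. From these costs the forecaster inferred one figure for the barrier. The forecaster reasoned that N2 should carry the larger share of the azide's highest occupied orbital and that it should approach the terminal carbon C1 easily. C1-N2 should therefore be the shorter forming bond at the transition state, and C7-N9 to the substituted alkyne carbon should be the longer. It guessed a separate length for each of the two.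

Now the energy. Both energies and geometries come from OrbMol v2, which is a neural network potential. The potential mimics ωB97M-V with def2-TZVPD. A small network trained on related steps at the potential's target DFT level corrected geometries and energies alike. Barriers count from the complex of the two partners, in gas-phase electronic energy. The calculation arrives at a barrier that comes to 24.4 kcal/mol. The blind guess of 23.0 kcal/mol for the barrier lies 1.4 kcal/mol under the calculated value. It also records an energy change of -68.0 kcal/mol between the path's two minima. The start is one located arrangement of the partners, in one conformer, which need not be the lowest.

Next comes the structure of the saddle point. GFN2-xTB gave both the charges and the Wiberg bond orders. The new bonds appear as C1-N2 with a bond order of 0.26 at the saddle point and C7-N9 with a bond order of 0.28. The bonds within the alkyne and the azide chain appear as C1-C7 with a bond order of 2.58, N2-N8 with a bond order of 1.49 and N8-N9 with a bond order of 2.05.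

The distances remain. The new bonds of the product measure C1-N2 at 1.35 Å at the product end of the path and C7-N9 at 1.36 Å at the path's end. The computed saddle point shows C1-N2 at 2.13 Å. The forecast of 2.07 Å for C1-N2 is 0.06 Å shorter than the calculated value. The other forming bond appears as C7-N9 at 2.12 Å at the saddle. The guess of 2.25 Å for C7-N9 is 0.13 Å longer than the calculated value.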